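A carbonate unit and a vinyl group share one oxygen in the reactant of `O=[C:2](O)[O:3][CH:6]=[CH2:5]>>O=[C:2](O)[CH2:5][CH:6]=[O:3]`, the vinyl ester of carbonic acid. Sorted by what happens to the bonds, this step stands with steps that start from one molecule, from a public data set, recomputed alike, in which likewise a carbon-carbon bond forms, a carbon-oxygen bond breaks, a carbon-oxygen single bond becomes a double bond and a carbon-carbon double bond becomes a single bond. Of a structure only the changing bonds, and which of them have an atom in common, decide on membership; 10 non-hydrogen atoms is the largest member's size.

Which groups carry the reacting atoms? C2 is the carbonate carbon: besides O3 it bears a carbonyl oxygen and a hydroxyl group. O3 links C2 to C6. C6 bears one hydrogen and is double-bonded to C5, the methylene end of the vinyl group, which bears two hydrogens.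

Which bonds change, and between which atoms? The C2-O3 bond breaks and a new bond, C2-C5, forms. C6-O3 rises to a double bond, and C6-C5 drops to a single bond. At the saddle point C2, O3, C6 and C5 form a ring of four atoms.

What is new in the product? It holds an aldehyde and a carboxylic acid in one molecule: C2, now bonded to C5, is the carbon of the acid group, and C6, double-bonded to O3, is the aldehyde carbon.

Gas phase, electronic energies, barriers from the minimum at the reactant end of the path; the geometries come from B3LYP-D3(BJ)/def2-SVP. This step's barrier reads 57.2 kcal/mol at M06-2X/def2-TZVP and 53.6 kcal/mol at ωB97M-V/def2-TZVP, a move by -3.6 kcal/mol. Among the 82 steps of its class computed alike the median move is -3.0 kcal/mol; between -3.8 kcal/mol and -1.1 kcal/mol lie eight of ten: this step lies inside that span. For a next step of this class computed alike, add the class's median to its barrier at M06-2X/def2-TZVP and allow 1.9 kcal/mol either way for the barrier at ωB97M-V/def2-TZVP: eight of ten or more of the counted steps lay inside. With nothing added this step's barriers at M06-2X/def2-TZVP and at ωB97M-V/def2-TZVP lie 3.6 kcal/mol apart; the class's median added gives a sum of 54.2 kcal/mol, 0.6 kcal/mol away: within the allowance. This step is one of the 82 steps counted.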